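A: In `CC(C)C/[C:8](=[CH:6]/[O:2][C:9](C)=O)[C:7](C)=[O:4]>>CC(C)C/[C:8]([CH:6]=[O:2])=[C:7](\C)[O:4][C:9](C)=O`, O4-C9 forms and O2-C9 breaks, and C9 passes from O2 to O4. C8-C6 drops to a single bond, C7-C8 rises to a double bond, C6-O2 rises to a double bond and O4-C7 drops to a single bond.

B: And the reaction you want to set beside it?

A: The partner is `C[C:9](=O)[O:2]/[CH:6]=[C:8](/C(=O)C(F)(F)F)[C:7](C)=[O:4]>>C[C:9](=O)[O:4]/[C:7](C)=[C:8](/C(=O)C(F)(F)F)[CH:6]=[O:2]`, with the same passage of C9 from O2 to O4. The one change is the group on C8: isobutyl in one reaction, trifluoroacetyl in the other.

B: Where does that group sit relative to the reacting atoms?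

A: C8 belongs to neither O4-C9 nor O2-C9. It is joined to C6, which carries O2, and to C7, which carries O4.

B: What does the change of group do to the barrier?

A: Unless something else is named, an energy here is an electronic energy at ωB97M-V/def2-TZVP on geometries from B3LYP-D3(BJ)/def2-SVP in the gas phase, and a barrier is counted from the reactant at its lowest located minimum. In the calculation, going from the isobutyl member to the trifluoroacetyl member lowers the barrier in electronic energy above the reactant at its lowest located minimum at ωB97M-V/def2-TZVP//B3LYP-D3(BJ)/def2-SVP in the gas phase by 7.5 kcal/mol, from 18.6 kcal/mol to 11.1 kcal/mol.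

B: Now the saddle points. Take the forming bond, O4-C9: how long is it in each reaction?

A: In the optimised structures, O4-C9 at the transition state of the trifluoroacetyl member, 1.78 Å, is longer than that bond at the transition state of the isobutyl member, 1.72 Å.

B: And the breaking bond, O2-C9?

A: O2-C9 at the transition state of the isobutyl member, 1.74 Å, is shorter than that bond at the transition state of the trifluoroacetyl member, 1.79 Å.

B: Within each reaction, how do the two distances stand to each other?

A: O4-C9 at the transition state of the isobutyl member, 1.72 Å, and O2-C9, 1.74 Å, are about the same, and O4-C9 at the transition state of the trifluoroacetyl member, 1.78 Å, and O2-C9, 1.79 Å, are about the same.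

B: How far have the two bonds come by that point?

A: Bond orders are Wiberg bond orders in the IAO basis, at B3LYP-D3(BJ)/def2-SVP. On that count, the mean share of their change in bond order that the two forming and breaking bonds have made at the transition state of the isobutyl member, 50%, and that at the transition state of the trifluoroacetyl member, 51%, are about the same.

B: Where on the path does the saddle point stand, and how evenly do the two bonds change?

A: The transition state is central in both members. The two members show a synchronicity of 0.97 at the transition state of the isobutyl member and a synchronicity of 0.92 at the transition state of the trifluoroacetyl member.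

B: Where does the step end?

A: The reaction energy in electronic energy between the separate, relaxed molecules of the two sides at ωB97M-V/def2-TZVP//B3LYP-D3(BJ)/def2-SVP in the gas phase for the isobutyl member, 3.5 kcal/mol, is higher than that for the trifluoroacetyl member, 2.4 kcal/mol.

B: And the barrier on the geometries' own level?

A: There, the barrier in electronic energy above the reactant at its lowest located minimum at B3LYP-D3(BJ)/def2-SVP in the gas phase for the isobutyl member, 16.6 kcal/mol, is higher than that for the trifluoroacetyl member, 7.9 kcal/mol.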